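The groups around the reacting atoms can be read directly from the drawing: `Clc1ccccc1[C:3]#[N+:4][O-:9].CO[C:8]#[C:5]C>>CO[c:8]1[c:3](-c2ccccc2Cl)[n:4][o:9][c:5]1C`. On the left, C3 carries an aromatic ring with a chlorine on the ring carbon next to the point of attachment, and C3 is joined through N4 to O9. In the partner, C8 carries a methoxy group and C5 carries a methyl group. As drawn, from left to right, this step is a 1,3-dipolar cycloaddition of a nitrile oxide to an alkyne. The drawn product shows two new bonds, C3-C8 and O9-C5, which close a five-membered ring of C3, N4, O9, C5 and C8. The methoxy group stays on C8, the methyl group stays on C5, and the chlorinated aromatic ring stays on C3.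

The saddle point of this step was located at B3LYP-D3(BJ)/def2-SVP, and the minima on both sides were optimised at that level too. At the saddle point, the reacting atoms form a ring of five atoms. Two other levels, M06-2X/6-31G(d) and PBE0-D3(BJ)/def2-TZVP, enter as single points on those geometries. How far does the barrier differ from one of these levels to the next, and how high is it at each? What does each level give for the reaction energy? Energies are given in electronic energy at B3LYP-D3(BJ)/def2-SVP in the gas phase and a barrier is counted from the separated molecules, unless something else is named.

Taking the single points in turn, going from B3LYP-D3(BJ)/def2-SVP to M06-2X/6-31G(d)//B3LYP-D3(BJ)/def2-SVP, in electronic energy in the gas phase, raises the barrier, counted from the separated molecules, by 3.5 kcal/mol. For the remaining single points, going from B3LYP-D3(BJ)/def2-SVP to PBE0-D3(BJ)/def2-TZVP//B3LYP-D3(BJ)/def2-SVP, in electronic energy in the gas phase, raises the barrier, counted from the separated molecules, by 3.2 kcal/mol. As for the height of the barrier itself, on the geometries optimised at B3LYP-D3(BJ)/def2-SVP, the saddle point's and those of the minima on both sides, the barrier in electronic energy above the separated molecules in the gas phase comes to 12.0 kcal/mol at B3LYP-D3(BJ)/def2-SVP, 15.5 kcal/mol at M06-2X/6-31G(d) and 15.2 kcal/mol at PBE0-D3(BJ)/def2-TZVP.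

The remaining question concerns the two ends of the path. For the overall step, the calculation arrives at a -82.7 kcal/mol reaction energy in electronic energy between the separate, relaxed molecules of the two sides at B3LYP-D3(BJ)/def2-SVP in the gas phase. The first set of single points yields a -90.0 kcal/mol reaction energy in electronic energy between the separate, relaxed molecules of the two sides at M06-2X/6-31G(d)//B3LYP-D3(BJ)/def2-SVP in the gas phase. The second set yields a -85.4 kcal/mol reaction energy in electronic energy between the separate, relaxed molecules of the two sides at PBE0-D3(BJ)/def2-TZVP//B3LYP-D3(BJ)/def2-SVP in the gas phase.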